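Which bonds, named by their atom labels, have to be made, and which lose order, in `O[CH:5]=[O:6].C[C:3](C)=[C:7](C)C>>C[C:3]1(C)[C@H:5](O)[O:6][C:7]1(C)C`? The steps classed with this one are steps that start from two molecules, taken from a public data set and computed anew; they share one pattern of bonds with it: a carbon-carbon bond forms, a carbon-oxygen bond forms, a carbon-carbon double bond becomes a single bond and a carbon-oxygen double bond becomes a single bond. Of a structure only the changing bonds, and which of them have an atom in common, decide on membership; 10 non-hydrogen atoms is the largest member's size. The bonds C3-C5 and C7-O6 have to be made, and no bond breaks outright. The C7-C3 double bond drops to a single bond, and the C5-O6 double bond drops to a single bond. Formic acid supplies the carbonyl carbon C5, which carries one hydrogen and a hydroxyl group beside its double bond to O6. In this molecule O6 is bonded to C5 alone. Tetramethylethylene supplies C3 and C7, the two ends of its double bond. Each end carries two methyl groups and no hydrogen, and the two ends are alike as drawn. New in the product is a four-membered ring, an oxetane, closed by the two new bonds. O6 now links C5 and C7. C5 now bears its hydrogen, its hydroxyl group, O6 and C3, and it is the one stereocentre of the product, drawn in one configuration. C3 and C7 are now saturated carbons, each with two methyl groups and two ring bonds. The geometries come from B3LYP-D3(BJ)/def2-SVP; the barriers, electronic energies in the gas phase, count from the separated molecules. 47.0 kcal/mol at B3LYP-D3(BJ)/def2-SVP, 47.4 kcal/mol at ωB97M-V/def2-TZVP: this step's barrier moves by +0.4 kcal/mol between the two. The class's own record, 193 steps computed alike: a median move of +1.0 kcal/mol, eight of ten from -0.5 kcal/mol to +3.1 kcal/mol: this step lies inside that span. A median move of +1.0 kcal/mol is less than the scatter around it: the allowance counts for more than the median; for a next step computed alike expect the barrier at ωB97M-V/def2-TZVP within 2.1 kcal/mol of its barrier at B3LYP-D3(BJ)/def2-SVP plus the class's median: eight of ten or more of the counted steps lay inside. If nothing is added, this step's barrier at B3LYP-D3(BJ)/def2-SVP is 0.4 kcal/mol off the one at ωB97M-V/def2-TZVP; the class's median added gives a sum of 48.0 kcal/mol, 0.6 kcal/mol away: within the allowance; here the barrier at B3LYP-D3(BJ)/def2-SVP taken as it is lies nearer than the sum. This step belongs to the 193 steps counted.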